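`COC(=O)[C:4](=[CH2:1])[CH2:6][S:7][C:9]#[N:8]>>COC(=O)[C:4]([CH2:1][N:8]=[C:9]=[S:7])=[CH2:6]`

`COC(=O)C[C:4](=[CH2:1])[CH2:6][S:7][C:9]#[N:8]>>COC(=O)C[C:4]([CH2:1][N:8]=[C:9]=[S:7])=[CH2:6]`

One class holds both reactions shown: taken from left to right as drawn, either one is a [3,3]-sigmatropic rearrangement of an allylic cyanate or thiocyanate to an isocyanate or isothiocyanate.

Both reactions share one working core, and the labels mean the same in each. On the left-hand side stands an allylic thiocyanate: C4 carries a terminal methylene, C1, through a double bond, along with another methylene, C6, bonded to S7. S7 is bonded to C9, and C9 ends in N8 through a triple bond. On the right-hand side stands an allylic isothiocyanate, with the N8, C9, S7 chain now attached through nitrogen at C1. The new bond is N8-C1, and S7-C6 breaks. C9-S7 rises to a double bond, and N8-C9 drops to a double bond. C6-C4 rises to a double bond, and C4-C1 drops to a single bond. The one thing changed from one reaction to the other is the group on C4. In the methoxycarbonyl member, the ester carbonyl carbon is bonded directly to C4 on both sides, right on an atom whose bonds change. In the (methoxycarbonyl)methyl member, a methylene bonded to C4 stands between that atom and the ester group on both sides, placing the ester carbonyl carbon one atom away from C4.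

Lower means more negative or less positive, and a lower member is named only where the two differ by more than 1.0 kcal/mol; gas phase and electronic energy are common to the four reaction energies; for both members the reaction energy is taken between the reactant and the product, each at its lowest located minimum, right-hand side less left-hand side; the structures of reactants and products were optimised once, at B3LYP-D3(BJ)/def2-SVP, and both levels use them.

The methoxycarbonyl member's reaction energy at M06-2X/def2-TZVP amounts to -4.3 kcal/mol, the (methoxycarbonyl)methyl member's to -6.1 kcal/mol; the (methoxycarbonyl)methyl member's reaction energy is the lower of the two, by 1.8 kcal/mol.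

At ωB97M-V/def2-TZVP, -3.0 kcal/mol is computed as the reaction energy of the methoxycarbonyl member, -4.0 kcal/mol as that of the (methoxycarbonyl)methyl member: too close to call, the difference being 1.0 kcal/mol.

The (methoxycarbonyl)methyl member's reaction energy less the methoxycarbonyl member's equals the energy of an exchange on paper, in which the (methoxycarbonyl)methyl member's reaction runs forwards and the methoxycarbonyl member's backwards.

From M06-2X/def2-TZVP to ωB97M-V/def2-TZVP, +1.3 kcal/mol is the shift of the methoxycarbonyl member's reaction energy and +2.1 kcal/mol that of the (methoxycarbonyl)methyl member's; the difference was -1.8 kcal/mol and becomes -1.0 kcal/mol: a change of 0.8 kcal/mol.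

From 148 reactions of this class 206 pairs were formed and counted: the median sizes are 1.7 kcal/mol for the shift of a reaction energy and 0.4 kcal/mol for the change of a difference; in eight pairs out of ten the change stays at 0.7 kcal/mol or less; a lower member can be named at M06-2X/def2-TZVP in 148 pairs: at ωB97M-V/def2-TZVP the same member is lower in 142, the other in none, and the call is too close in 6; this pair was itself counted.

Looking ahead to the next pair of this class, estimate the difference at ωB97M-V/def2-TZVP by the one at M06-2X/def2-TZVP; eight times out of ten the two lie within 0.7 kcal/mol; the lower member stays the lower in 142 of 148 pairs that can be ranked; one reaction energy alone shifts by 1.7 kcal/mol in the median, at least double the 0.4 kcal/mol of a difference; what is measured is the change of level, not the error of either level.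

This pair: a change of 0.8 kcal/mol in the difference, outside the 0.7 kcal/mol that covers eight pairs in ten; and a ranking is possible at M06-2X/def2-TZVP (the (methoxycarbonyl)methyl member lower) but not at ωB97M-V/def2-TZVP.

How often such an estimate holds was counted on some computed cases of the class; for further cases it may hold less often.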